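We begin at the reactant end of the path, with the reaction as drawn on the board: `Cc1cccc[n:9]1.C1C[CH:1]([Br:2])C1>>Cc1cccc[n+:9]1[CH:1]1CCC1.[Br-:2]`. On the left we have a six-membered ring with one nitrogen, and a methyl group on a ring carbon next to that nitrogen. The second molecule is a four-membered carbon ring that carries one bromine. Let us give the reacting atoms their names. The ring nitrogen is N9, the ring carbon that carries the bromine is C1, and the bromine itself is Br2. We keep these three labels in view all along the path. In this drawing N9 has two neighbours, both ring carbons, and C1 has four: two ring carbons, one hydrogen and Br2. On the right of the arrow N9 has three neighbours and carries a formal positive charge, C1 has N9 as its fourth neighbour, and Br2 stands alone as bromide. Between the two sides, N9-C1 forms and C1-Br2 breaks. Every other bond stays as drawn, the methyl group included.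

As drawn, from left to right, this step is a Menshutkin-type alkylation of an azine at nitrogen by an alkyl halide.

The path has a single stage.

We need two conventions on the board. The level is B3LYP-D3(BJ)/ma-def2-SVP (with p functions on hydrogen) in a conductor-like polarizable continuum model of acetonitrile and the energies are given in electronic energy, unless something else is named; a barrier is counted from the complex of the two partners; the geometries were optimised in that medium too. For the bonds, bond orders are Wiberg bond orders in the IAO basis and charges are IAO charges.

Now our eyes go to two distances, N9 to C1 and C1 to Br2. 3% into the stretch of the path in which the bonds change, the electronic energy at B3LYP-D3(BJ)/ma-def2-SVP (with p functions on hydrogen) in a conductor-like polarizable continuum model of acetonitrile stands at 9.3 kcal/mol above the complex of the two partners; N9-C1 is 2.83 Å long (bond order 0.03), C1-Br2 is 2.19 Å long (0.82).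

Where does the transition state lie? The transition state lies at 43% of the stretch of the path in which the bonds change. How high does it stand? The calculation finds a 20.0 kcal/mol barrier in electronic energy above the complex of the two partners at B3LYP-D3(BJ)/ma-def2-SVP (with p functions on hydrogen) in a conductor-like polarizable continuum model of acetonitrile. Beside that number stands a 24.9 kcal/mol barrier in electronic energy above the complex of the two partners at ωB97M-V/def2-TZVP//B3LYP-D3(BJ)/ma-def2-SVP (with p functions on hydrogen) in a conductor-like polarizable continuum model of acetonitrile.

What share of the change in bond order have N9-C1 and C1-Br2 made at the transition state? The two forming and breaking bonds have made 42% of their change in bond order at the transition state, on average: by that measure (under 40% early, over 60% late) it is central; where it lies on the way, in per cent of the stretch, is another measure.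

Then we look at N9-C1 and C1-Br2 once more, past the transition state. 50% into the stretch of the path in which the bonds change, the electronic energy at B3LYP-D3(BJ)/ma-def2-SVP (with p functions on hydrogen) in a conductor-like polarizable continuum model of acetonitrile stands at 19.4 kcal/mol above the complex of the two partners; N9-C1 is 2.30 Å long (bond order 0.31), C1-Br2 is 2.73 Å long (0.29). The point at 50% of that stretch is not the path's end: its energy stands 40.6 kcal/mol above the minimum at the product end of the path. The path itself carries a reaction energy of -21.2 kcal/mol in electronic energy between the minima at the two ends of the path at B3LYP-D3(BJ)/ma-def2-SVP (with p functions on hydrogen) in a conductor-like polarizable continuum model of acetonitrile.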